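I start with what is drawn: `CCOc1cc[c:2]([O:3]/[C:6](C(F)(F)F)=[N:5]/C)cc1>>CCOc1cc[c:2]([N:5](C)[C:6](C(F)(F)F)=[O:3])cc1`. C2 is a carbon of a benzene ring, and O3 sits on it. The ring has an ethoxy group on the carbon opposite C2. O3 leads on to C6. C6 carries a trifluoromethyl group and a double bond to N5. N5 carries a methyl group. On the right side N5 sits on C2, and O3 sits on C6 alone.

The step drawn here, read from left to right, is a Chapman rearrangement.

I name the changes. C2-N5 forms. C2-O3 breaks. O3-C6 rises to a double bond. C6-N5 drops to a single bond.

Now I set out what one would expect from these structures. The forecaster pictured the lone pair of N5 attacking C2 while C2-O3 was severed. The forecaster thought negative charge would be pushed into the ring at that attack. The forecaster argued that the ethoxy group would oppose that charge and raise the barrier. The forecaster reasoned that the trifluoromethyl group would weaken N5 as a nucleophile and help O3 to leave. The forecaster reasoned that the attack would create the charge that weakens C2-O3. It concluded that C2-N5 should form ahead of the C2-O3 cleavage. The forecaster thought that a strongly favourable step would pull the transition state toward the reactant side, but it judged that charge development would place it near the middle. It expected a single stage through one transition state.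

Now to the calculation. The level is B3LYP-D3(BJ)/def2-SVP in the gas phase and the energies are given in electronic energy, unless something else is named; a barrier is counted from the minimum at the reactant end of the path. The bond orders are of Wiberg's kind, in the IAO basis.

I watch C2-N5 and C2-O3. At 3% of the stretch of the path in which the bonds change the electronic energy at B3LYP-D3(BJ)/def2-SVP in the gas phase is 22.6 kcal/mol above the minimum at the reactant end of the path, with C2-N5 at 2.25 Å (bond order 0.06), C2-O3 at 1.47 Å (0.89).

Where does the transition state lie? The transition state comes at 47% of the stretch of the path in which the bonds change.

I commit to the height there. The computed path has a barrier of 45.8 kcal/mol in electronic energy above the minimum at the reactant end of the path at B3LYP-D3(BJ)/def2-SVP in the gas phase. Beside it stands a barrier of 47.8 kcal/mol in electronic energy above the minimum at the reactant end of the path at ωB97M-V/def2-TZVP//B3LYP-D3(BJ)/def2-SVP in the gas phase. The blind forecast of 40.0 kcal/mol for the barrier in electronic energy above the minimum at the reactant end of the path at B3LYP-D3(BJ)/def2-SVP in the gas phase was 5.8 kcal/mol too low.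

Next, position. The blind forecast that the transition state would be central holds: judged by how far the bond changes have come, the transition state is central.

How far along are C2-O3 and C2-N5 at the transition state? C2-O3 and C2-N5 are about equally far along at the transition state. I check each bond on its own. C2-N5 reaches half of its change at 50% of the stretch of the path in which the bonds change. C2-O3 reaches half of its change at 47% of that stretch. As for the sequence, the blind forecast that C2-N5 would change before C2-O3 along the path stays open: the calculation does not settle it. The forecast that the path would run in one stage holds: the path has a single stage.

Now I go to C2-N5 and C2-O3 once more, at the saddle point. At 47% of the stretch of the path in which the bonds change the electronic energy at B3LYP-D3(BJ)/def2-SVP in the gas phase is 45.8 kcal/mol above the minimum at the reactant end of the path, with C2-N5 at 1.95 Å (bond order 0.44), C2-O3 at 1.83 Å (0.48). At 47% of that stretch the path is not yet at its end: the energy there lies 65.6 kcal/mol above the minimum at the product end of the path. The calculation gives a reaction energy in electronic energy between the minima at the two ends of the path at B3LYP-D3(BJ)/def2-SVP in the gas phase that comes to -19.8 kcal/mol.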